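Trust the drawing alone: `C[C:1]1=[C:6](c2ccco2)[CH2:3]C[CH2:8]1>>C[C:1]1=[CH:8]C[CH:3]=[C:6]1c1ccco1.[H][H]`. C1 carries a methyl group and C6 a furyl group, and these two carbons share the double bond of the ring. C3 stands next to C6, and C8 stands next to C1. Each of them bears one named hydrogen: H3 on C3, H8 on C8. As drawn, from left to right, this step is a loss of dihydrogen from a five-membered ring (a 1,4-elimination across the ring). So H3-C3 and C8-H8 break, and H3-H8 forms. In the drawn product C3-C6 rises to a double bond, C1-C8 rises to a double bond and C6-C1 drops to a single bond.

What might one predict from that alone? The forecaster reasoned that the barrier would come from two strong carbon-hydrogen bonds breaking while H3-H8 would be only partly made at the transition state. It expected the furyl and methyl groups to soften that barrier. The forecaster argued that H3-C3 should change before C8-H8 because the new double bond at C3-C6 would be conjugated with the furan ring. The forecaster pictured a single event through one transition state with no intermediate. It concluded that this transition state would be central.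

Each of these claims now goes to the calculation. For everything below, the level is B3LYP-D3(BJ)/def2-SVP in the gas phase, the energies are given in electronic energy and a barrier is counted from the minimum at the reactant end of the path, unless something else is named. The charges are IAO charges and the bond orders are of Wiberg's kind, in the IAO basis.

Where do H3 and H8 stand on the way up? 25% into the stretch of the path in which the bonds change, the electronic energy at B3LYP-D3(BJ)/def2-SVP in the gas phase stands at 54.6 kcal/mol above the minimum at the reactant end of the path; H3-H8 is 1.23 Å long (bond order 0.21), H3-C3 is 1.39 Å long (0.68), C8-H8 is 1.42 Å long (0.65).

Where does the transition state lie? The transition state comes at 42% of the stretch of the path in which the bonds change. And how far have the bonds come by then? The blind forecast that the transition state would be central holds: the three forming and breaking bonds have made 55% of their change in bond order at the transition state, on average: by that measure (under 40% early, over 60% late) it is central; where it lies on the way, in per cent of the stretch, is another measure.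

Does H3-C3 really go before C8-H8? At the transition state, C8-H8 and H3-C3 are about equally far along. Bond by bond, H3-C3 reaches half of its change at 37% of the stretch of the path in which the bonds change, and C8-H8 reaches half of its change at 36% of that stretch. On the sequence of these bonds, the blind forecast that H3-C3 would change before C8-H8 along the path stays open: the calculation does not settle it.

How high is that transition state? The calculation gives a barrier that comes to 65.9 kcal/mol above the minimum at the reactant end of the path, in electronic energy at ωB97M-V/def2-TZVP//B3LYP-D3(BJ)/def2-SVP in the gas phase. Right beside it stands a barrier that comes to 62.3 kcal/mol above the minimum at the reactant end of the path, in electronic energy at B3LYP-D3(BJ)/def2-SVP in the gas phase. The blind forecast of 57.0 kcal/mol for the barrier in electronic energy above the minimum at the reactant end of the path at B3LYP-D3(BJ)/def2-SVP in the gas phase was 5.3 kcal/mol too low.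

Next, the shape of the path. The blind forecast that the path would run in one stage holds: the path has a single stage.

What is left of H3-C3 and C8-H8 on the far side of the saddle, and what has become of H3-H8? 94% into the stretch of the path in which the bonds change, the electronic energy at B3LYP-D3(BJ)/def2-SVP in the gas phase stands at 46.2 kcal/mol above the minimum at the reactant end of the path; H3-H8 is 0.77 Å long (bond order 0.92), H3-C3 is 2.09 Å long (0.05), C8-H8 is 2.13 Å long (0.05). At 94% of that stretch the path is not yet at its end: the energy there lies 12.8 kcal/mol above the minimum at the product end of the path. The step ends with a reaction energy of 33.4 kcal/mol between the minima at the two ends of the path, in electronic energy at B3LYP-D3(BJ)/def2-SVP in the gas phase.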